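Notes on this step, for later. Start with `C[N:5]1[C:7](=[O:3])[C:8](=O)[CH:4]=[C:1]1C1CCC1`, a five-membered ring. N5 carries a methyl group and C1 carries a cyclobutyl group. C4 carries one hydrogen and stands between C1 and C8. C7 and C8 are two carbonyl carbons side by side in the ring, with O3 on C7 and C7 bonded to N5.

The step drawn here, read from left to right, is a loss of carbon monoxide from a pyrrole-2,3-dione to an imidoylketene.

Reading the drawn change: two bonds break, N5-C7 and C7-C8. C7 leaves with O3 as `[C-:7]#[O+:3]`, and C7-O3 rises to a triple bond. In the open chain `C/[N:5]=[C:1](/[CH:4]=[C:8]=O)C1CCC1`, N5-C1 rises to a double bond, C4-C1 drops to a single bond and C8-C4 rises to a double bond.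

What is open? How high is the saddle point on the way to these products? From which point on the path is that height counted? How does the figure move with the method on unchanged geometries, and what does a continuum medium do to it?

For the count, the level is ωB97M-V/def2-TZVP//B3LYP-D3(BJ)/def2-SVP in the gas phase and the energies are given in electronic energy, unless something else is named; a barrier is counted from the reactant at its lowest located minimum. Between `CN1C(=O)C(=O)C=C1C1CCC1` and the products, the calculation finds a 45.6 kcal/mol barrier in electronic energy above the reactant at its lowest located minimum at ωB97M-V/def2-TZVP//B3LYP-D3(BJ)/def2-SVP in the gas phase.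

The step starts from one molecule, with no second partner to bring in. The path has a further starting point of its own. That count comes out as a 45.6 kcal/mol barrier in electronic energy above the minimum at the reactant end of the path at ωB97M-V/def2-TZVP//B3LYP-D3(BJ)/def2-SVP in the gas phase.

Now the method, with the structures left alone. In the calculation, with the saddle point and the minima on both sides kept as optimised at B3LYP-D3(BJ)/def2-SVP, the barrier in electronic energy above the reactant at its lowest located minimum in the gas phase comes to 47.2 kcal/mol at B3LYP-D3(BJ)/def2-SVP, 44.9 kcal/mol at B3LYP/6-31G(d), 45.6 kcal/mol at M06-2X/def2-TZVP, 53.5 kcal/mol at ωB97X-D/def2-SVP and 45.6 kcal/mol at ωB97M-V/def2-TZVP. Taking the shifts one at a time, in electronic energy in the gas phase, the change from B3LYP-D3(BJ)/def2-SVP to B3LYP/6-31G(d)//B3LYP-D3(BJ)/def2-SVP lowers the barrier, counted from the reactant at its lowest located minimum, by 2.3 kcal/mol. Next, in electronic energy in the gas phase, the change from B3LYP-D3(BJ)/def2-SVP to M06-2X/def2-TZVP//B3LYP-D3(BJ)/def2-SVP lowers the barrier, counted from the reactant at its lowest located minimum, by 1.6 kcal/mol. Third, in electronic energy in the gas phase, the change from B3LYP-D3(BJ)/def2-SVP to ωB97X-D/def2-SVP//B3LYP-D3(BJ)/def2-SVP raises the barrier, counted from the reactant at its lowest located minimum, by 6.2 kcal/mol.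

Last comes the continuum medium: four settings, two models for each of two solvents. Going from the gas phase to a conductor-like polarizable continuum model of toluene at B3LYP-D3(BJ)/def2-SVP, in electronic energy, raises the barrier, counted from the reactant at its lowest located minimum, by 2.9 kcal/mol. Changing model, going from the gas phase to the SMD (solvation model based on density) continuum model of toluene at B3LYP-D3(BJ)/def2-SVP, in electronic energy, raises the barrier, counted from the reactant at its lowest located minimum, by 4.6 kcal/mol. Turning to the other solvent, going from the gas phase to a conductor-like polarizable continuum model of acetonitrile at B3LYP-D3(BJ)/def2-SVP, in electronic energy, raises the barrier, counted from the reactant at its lowest located minimum, by 5.4 kcal/mol. Changing model again, going from the gas phase to the SMD (solvation model based on density) continuum model of acetonitrile at B3LYP-D3(BJ)/def2-SVP, in electronic energy, raises the barrier, counted from the reactant at its lowest located minimum, by 6.9 kcal/mol.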